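How high is the barrier for this step, and what does its transition state look like: `C[BH-:6](C)[O+:4]=[C:8](C)CC1OCCO1>>C[B:6](C)[O:4][C@H:8](C)CC1OCCO1`?

On seeing these structures, the forecaster thought that H6 would already lie near C8 within the one molecule. Let me take that thought slowly, and begin with what the drawing itself tells you, before any number.

The step drawn here, read from left to right, is a hydride shift from boron to carbon in the Lewis adduct of a borane and a carbonyl compound.

On the left, B6 carries a formal negative charge, two methyl groups and H6. O4 carries a formal positive charge, is bonded to B6 and is double-bonded to C8. C8 bears a methyl group and a methylene group, and that methylene leads to a five-membered ring with two oxygen atoms in it. On the right, the former H6 is bonded to C8, and neither boron nor O4 has a formal charge any more. As drawn, H6-C8 forms and B6-H6 breaks, while C8-O4 drops to a single bond. Neither ring oxygen appears among the bonds that change.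

Now back to the forecaster's reasoning. It reasoned that the two methyl groups on boron would make H6 a willing donor. It judged that the positive oxygen would more than make up for the mild donation into C8 from its two carbon neighbours. The forecaster expected the step to be strongly downhill, since neutral covalent bonds would replace a charge-separated complex. The forecaster argued that this driving force would offset the cost of the cyclic path. It reasoned that the electrostatic pull between hydride and cationic carbon would help in the same way. The forecaster inferred a figure for the barrier from these considerations. The forecaster expected an early transition state, since the hydride lay close and the step would be very exothermic. B6-H6 should stretch only modestly beyond its normal length in that structure, and H6-C8 should still be long. It guessed a distance for each of the two.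

Now to the calculation, one item at a time, starting with the height of the climb. Barriers are counted from the minimum at the reactant end of the path; unless something else is named they are given in electronic energy, in the gas phase, at ωB97M-V/def2-TZVP//B3LYP-D3(BJ)/def2-SVP. For this step the calculation gives a 12.1 kcal/mol barrier in electronic energy above the minimum at the reactant end of the path at ωB97M-V/def2-TZVP//B3LYP-D3(BJ)/def2-SVP in the gas phase. The blind forecast of 11.0 kcal/mol for the barrier in electronic energy above the minimum at the reactant end of the path at ωB97M-V/def2-TZVP//B3LYP-D3(BJ)/def2-SVP in the gas phase lies 1.1 kcal/mol under the calculated value and counts as a hit. Looking across the path as a whole, the calculation has a reaction energy of -39.4 kcal/mol in electronic energy between the minima at the two ends of the path at ωB97M-V/def2-TZVP//B3LYP-D3(BJ)/def2-SVP in the gas phase.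

Next come the bonds that carry H6. Take boron's side: the optimised structures have B6-H6 at 1.23 Å at the reactant end of the path and B6-H6 at 1.26 Å at the transition state. The forecast of 1.37 Å for B6-H6 is 0.11 Å longer than the calculated value. On the carbon side stands H6-C8 at 1.96 Å. The forecast of 1.48 Å for H6-C8 is 0.48 Å shorter than the calculated value. The finished bond appears as H6-C8 at 1.10 Å at the product end of the path.

What remains is the look of the transition state. By bond order is meant the Wiberg bond order in the IAO basis, by charge the IAO charge, at B3LYP-D3(BJ)/def2-SVP. Around O4, the calculation finds C8-O4 with a bond order of 1.43 at the transition state and B6-O4 with a bond order of 0.48. The charges are best read in pairs, each atom at the reactant end beside the same atom at the transition state. Boron shows 0.07 e on B6 at the reactant end of the path and 0.14 e on B6 at the transition state. The hydrogen shows -0.08 e on H6 at the reactant end of the path and -0.03 e on H6 at the transition state. The receiving carbon shows 0.42 e on C8 at the reactant end of the path and 0.45 e on C8 at the transition state.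

How far have the two drawn bonds come by this point? Here we meet H6-C8 with a bond order of 0.09 and B6-H6 with a bond order of 0.80. H6-C8 has made 10% of its change in bond order, and B6-H6 has made 14% of its change in bond order. On average the two forming and breaking bonds stand at 12% of their change in bond order. At the transition state, B6-H6 and H6-C8 are about equally far along, with a synchronicity of 0.79 at the transition state. The path runs in one stage. The blind forecast that the transition state would be early holds: the transition state is early.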